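Let us start with what is drawn on the board: `O=C[C:9]([CH:4]=[CH2:2])=[CH2:5].c1cc(C[CH:6]=[O:3])co1>>O=C[C:9]1=[CH:4][CH2:2][C@H:6](Cc2ccoc2)[O:3][CH2:5]1`. Here C9 carries a formyl group, and C9 is bonded to both C4 and C5. We read two new bonds off the drawing: C2-C6 joins one end of the diene to the aldehyde carbon, and C5-O3 joins the other end to the aldehyde oxygen. Now we draw the second diene, `[CH2:2]=[CH:4][C:9](=[CH2:5])C`, where a methyl group takes the place of the formyl group on C9, and the aldehyde `O=CCc1ccoc1` stays as it is. The changed group sits on an atom that gains no new bond, right next to C5, which does gain one, with C4 between C9 and C2.

The forecaster reasoned that a carbonyl partner would want a diene rich in electrons. It thought that the methyl group would raise the electron density of the diene. The forecaster argued that the formyl group would drain electron density from the diene and would leave an electron-poor diene facing an electron-poor carbonyl. The forecaster concluded that the methyl member would have the lower barrier and that the formyl member would be penalised for its reduced electron richness.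

Unless something else is named, barriers are counted from the separated molecules and given in electronic energy, in the gas phase, at ωB97M-V/def2-TZVP//B3LYP-D3(BJ)/def2-SVP. Each member's transition state is the exo one; the endo paths are not compared here. The blind forecast that the methyl member would have the lower barrier does not hold: the barrier in electronic energy above the separated molecules at ωB97M-V/def2-TZVP//B3LYP-D3(BJ)/def2-SVP in the gas phase for the formyl member, 21.4 kcal/mol, is lower than that for the methyl member, 26.9 kcal/mol. On the size of the gap, the blind forecast of 3.0 kcal/mol for the gap by which the methyl member would lie below the other, both barriers taken in electronic energy above the separated molecules at ωB97M-V/def2-TZVP//B3LYP-D3(BJ)/def2-SVP in the gas phase, came out 8.5 kcal/mol too large. In the calculation, the barrier in electronic energy above the separated molecules at ωB97M-V/def2-TZVP//B3LYP-D3(BJ)/def2-SVP in the gas phase of the formyl member lies 5.5 kcal/mol below that of the methyl member.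

Next we look at each transition state. By bond order is meant the Wiberg bond order in the IAO basis, by charge the IAO charge, at B3LYP-D3(BJ)/def2-SVP. The formyl group stands on C9, and C5 is its neighbour. The next bond to ask about is C5-O3. C5-O3 at the transition state of the formyl member, 1.96 Å, is shorter than that bond at the transition state of the methyl member, 2.06 Å. Then we walk along the diene to its other end, where C2-C6 at the transition state of the formyl member, 2.10 Å, is longer than that bond at the transition state of the methyl member, 2.05 Å. At the transition state of the formyl member, C2-C6 and C5-O3 are about equally far along. The transition state is central in both members.

We turn to the two atoms of the carbon-oxygen bond. The charge on C5 at the transition state of the formyl member, -0.10 e, is more positive than that at the transition state of the methyl member, -0.13 e, and the charge on O3 at the transition state of the methyl member, -0.46 e, is more negative than that at the transition state of the formyl member, -0.43 e. At the two carbons of the other new bond, the two members are about the same in the charge on C2 and the charge on C6, all at the transition state.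

Where does each step end? The formyl member closes to `O=CC1=CC[C@H](Cc2ccoc2)OC1`, and the methyl member closes to `CC1=CC[C@H](Cc2ccoc2)OC1`, each with a ring of six atoms as drawn. At the end of the path, the reaction energy in electronic energy between the separate, relaxed molecules of the two sides at ωB97M-V/def2-TZVP//B3LYP-D3(BJ)/def2-SVP in the gas phase for the formyl member, -30.9 kcal/mol, is lower than that for the methyl member, -28.2 kcal/mol. Back to the two barriers once more, the barrier in electronic energy above the separated molecules at B3LYP-D3(BJ)/def2-SVP in the gas phase for the methyl member, 21.0 kcal/mol, is higher than that for the formyl member, 16.3 kcal/mol.

Does the barrier go along with the C5-O3 distance at the transition state?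

In this pair the lower barrier in electronic energy above the separated molecules at ωB97M-V/def2-TZVP//B3LYP-D3(BJ)/def2-SVP in the gas phase goes with the shorter C5-O3 distance at the transition state.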